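Look at the drawing with me, and take the reaction as it stands: `C=C/[CH:6]=[N+:9](/C)[O-:2].N#C/[CH:4]=[CH:8]\C#N>>C=C[C@@H:6]1[N:9](C)[O:2][C@H:8](C#N)[C@@H:4]1C#N`. Start with the groups on and next to the reacting atoms. In `C=C/[CH:6]=[N+:9](/C)[O-:2]` you see C6 carrying a vinyl group and joined to N9 by a double bond. N9 carries a methyl group and a formal positive charge, and next to it sits O2 with the formal negative charge. The atoms to watch in this molecule are the chain C6, N9, O2. Now the partner, `N#C/[CH:4]=[CH:8]\C#N`. Here C4 and C8 are joined by a double bond, and each of the two carbons carries one cyano group.

Now compare both sides of the arrow, label by label, with `C=C[C@@H:6]1[N:9](C)[O:2][C@H:8](C#N)[C@@H:4]1C#N` in front of you. Two bonds form: C6-C4 and O2-C8. C6-N9 drops to a single bond, and C4-C8 drops to a single bond. The formal charges on N9 and O2 are gone. Walk round the drawn product and you pass C6, N9, O2, C8 and C4, a ring of five atoms. You will also find the vinyl group still on C6, the methyl group still on N9, and one cyano group each on C4 and C8.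

What kind of step have you got here? As drawn, from left to right, this step is a 1,3-dipolar cycloaddition of a nitrone to an alkene. The path runs in one stage.

Two conventions, and then we walk the path. What follows is electronic energy at B3LYP-D3(BJ)/def2-SVP in the gas phase, with each barrier counted from the complex of the two partners, wherever nothing else is named. Also, by bond order is meant the Wiberg bond order in the IAO basis. One word on shape: at the transition state the reacting atoms form a ring of five atoms, and the arrangement is exo, with the cyano group as reference.

Where does the transition state lie? The transition state is reached at 59% of the stretch of the path in which the bonds change. Keep your eye on C6-C4 and O2-C8 there: once 59% of the stretch of the path in which the bonds change lies behind, the electronic energy at B3LYP-D3(BJ)/def2-SVP in the gas phase has come to 17.1 kcal/mol above the complex of the two partners; C6-C4 measures 2.14 Å (bond order 0.43), O2-C8 measures 1.87 Å (0.52).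

How high is the barrier? The calculation gives a barrier that comes to 17.1 kcal/mol in electronic energy above the complex of the two partners at B3LYP-D3(BJ)/def2-SVP in the gas phase. Beside it stands a barrier that comes to 16.6 kcal/mol in electronic energy above the complex of the two partners at ωB97M-V/def2-TZVP//B3LYP-D3(BJ)/def2-SVP in the gas phase.

How far have the two forming bonds come at the transition state? The two forming bonds have made 49% of their change in bond order at the transition state, on average: by that measure (under 40% early, over 60% late) it is central; where it lies on the way, in per cent of the stretch, is another measure.

Go on along the path and look again at C6-C4 and O2-C8: once 97% of the stretch of the path in which the bonds change lies behind, the electronic energy at B3LYP-D3(BJ)/def2-SVP in the gas phase has come to 0.6 kcal/mol above the complex of the two partners; C6-C4 measures 1.70 Å (bond order 0.84), O2-C8 measures 1.51 Å (0.88). The point at 97% of that stretch is not the path's end: its energy stands 4.7 kcal/mol above the minimum at the product end of the path. The calculation arrives at a -4.1 kcal/mol reaction energy in electronic energy between the minima at the two ends of the path at B3LYP-D3(BJ)/def2-SVP in the gas phase. With the geometries unchanged, a better level, ωB97M-V/def2-TZVP, gives this step a reaction energy of -14.8 kcal/mol.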